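Which bonds between the labelled atoms have to be made and which broken in `Clc1cccc(-c2cc[c:1]([N:8]=[N+:4]=[N-:9])[n:7]c2)c1>>Clc1cccc(-c2cc[c:1]3[n:8][n:4][n:9][n:7]3c2)c1`?

As drawn, from left to right, this step is an azide-tetrazole ring closure.

N7-N9 is the one bond that forms, and the drawing shows none that breaks. C1-N8, drawn single in the reactant, gains double-bond character, and N4-N8, drawn double, loses double-bond character. N4-N9, drawn double in the reactant, stands in the new ring of the product.

What sits at these atoms in the reactant? The molecule is a pyridine ring with N7 as its ring nitrogen. C1, the ring carbon next to N7, carries the azide group, a chain of three nitrogens: N8 is bonded to C1, N4 stands in the middle with a formal positive charge, and N9 stands at the end with a formal negative charge. The other neighbour of N7 in the ring is an unsubstituted carbon. The ring carbon opposite C1 bears a phenyl ring, and that phenyl ring has a chlorine in the meta position to the link.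

What does the product look like? It carries no formal charges. A five-membered ring of four nitrogens and one carbon shares an edge with the six-membered ring, and the phenyl ring with its chlorine stays on the six-membered ring. N7 stands at the fusion beside C1, with N9 as its third ring neighbour.

The geometries are those optimised in the gas phase, and a solvent model enters by single-point energies on them; a barrier is counted from the reactant at its lowest located minimum; every barrier here is an electronic energy at B3LYP-D3(BJ)/def2-SVP. For this step the calculation gives a barrier of 20.8 kcal/mol in the gas phase and of 20.1 kcal/mol in a conductor-like polarizable continuum model of toluene: the change of medium shifts the barrier by -0.7 kcal/mol. Looking at all 414 counted steps of this class, the shift of the barrier has -0.6 kcal/mol as its median and -0.9 kcal/mol to -0.2 kcal/mol as the span of eight in ten; this step is one of the counted; it lies within that span. With a further step of the class in view, the barrier in the conductor-like model of toluene is estimated as the one in the gas phase less 0.6 kcal/mol, plus or minus 0.4 kcal/mol, the farthest that the span runs from its median; the margin speaks of the shift alone and leaves open whether the continuum model is right; with 0.4 kcal/mol of margin on 0.6 kcal/mol, eight cases of ten share the sign of the shift, while its size runs from -0.9 kcal/mol to -0.2 kcal/mol. For the step at hand, 20.8 kcal/mol less 0.6 kcal/mol gives 20.2 kcal/mol, while the conductor-like model of toluene gives 20.1 kcal/mol, and that leaves 0.1 kcal/mol, inside the margin; had nothing been taken off, 0.7 kcal/mol would lie between the two.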